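An acetyl group sits on one partner and an ethoxy group on the other, each directly on a carbon that reacts: `CC(=O)[C:9]#[N+:5][O-:4].CCO[C:6]#[CH:8]>>CCO[c:6]1[c:9](C(C)=O)[n:5][o:4][cH:8]1`. As drawn, from left to right, this step is a 1,3-dipolar cycloaddition of a nitrile oxide to an alkyne.

Take the left-hand molecule to begin with. It is a nitrile oxide, a chain of three atoms, C9, N5 and O4, with C9 joined to N5 by a triple bond and N5 joined to O4 by a single bond. As drawn, N5 carries the formal plus charge and O4 the formal minus charge. C9 bears the acetyl group, bonded through its carbonyl carbon, so a ketone stands right next to a reacting atom, with a methyl group on the other side of the carbonyl. N5 and O4 carry no substituent.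

The second molecule is an alkyne, with its triple bond between C6 and C8. C6 bears the ethoxy group, bonded through its oxygen, so that oxygen stands right next to a reacting atom. C8 is the open end of the alkyne and bears one hydrogen.

Now the bonds. The carbon end of the nitrile oxide meets the ethoxy-bearing carbon of the alkyne: C9-C6 is a new bond. The oxygen end meets the hydrogen-bearing carbon: O4-C8 is a new bond. Two bonds form, and no bond breaks as drawn. C9-N5 drops from a triple to a double bond, and C6-C8 drops from a triple to a double bond. N5-O4 is drawn single on both sides. At the saddle point the reacting atoms form a ring of five atoms.

The product is an isoxazole. Its five-membered ring runs from O4 to N5, on to C9, C6 and C8, and back to O4. The acetyl group stays on C9 and the ethoxy group stays on C6, so the two groups stand on neighbouring ring carbons. The hydrogen stays on C8, which is bonded to O4. The product is drawn with no formal charges.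

Counted from the complex of the two partners, the energies are electronic, at B3LYP-D3(BJ)/def2-SVP in the gas phase; how far a bond has come is measured by the share made of its change in Wiberg bond order from end to end of the path. The barrier comes to 16.4 kcal/mol, the reaction energy to -76.0 kcal/mol. At the saddle point C9-C6 measures 2.24 Å (bond order 0.27) and O4-C8 measures 2.33 Å (bond order 0.20). The 118 steps of its class, computed alike, have a median of 18% for how far the two forming bonds have come at the saddle point, and eight of ten lie between 16% and 20%; here it is 20% on the mean: this step lies at the upper edge of that span, within a point of its end. These steps split at their median reaction energy, -76.2 kcal/mol: the more downhill half has its saddle points at a median of 17%, the other half at 19%: in this class the bonds have come less far at the saddle points of the more downhill steps; this step is of the less downhill half. Three classes, computed alike and ordered by their median reaction energies, each with that median and, behind it, the median of how far the bonds have come at its saddle points: this step's own class, 118 steps: -76.2 kcal/mol, 18%; 43 steps of the kind a 4 pi electrocyclic ring closure of a pentadienyl cation: -19.5 kcal/mol, 29%; 58 steps of the kind a 1,5-electrocyclisation of a vinyldiazo compound to a 3H-pyrazole: -2.4 kcal/mol, 41%. Eight of ten or more of the steps of this step's class keep within 2 points of its median; allow for as much on a next step of the class; less far the more downhill that next step is. At the more reliable ωB97M-V/def2-TZVP the median reaction energy for the 1,5-electrocyclisation of a vinyldiazo compound to a 3H-pyrazole would be about -9 kcal/mol in place of -2.4 kcal/mol.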